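The forecaster could see the drawn structures, the bonds that change, the level and the medium; it could see no energy, no length and no other number from the calculation. I read this the way I read any route, structure first and numbers afterwards. The step on the table is `C[C:4]1=[CH:1][CH2:6][C:2](c2ccccc2Cl)=[CH:5][CH2:10]1>>C[c:4]1[cH:1][cH:6][c:2](-c2ccccc2Cl)[cH:5][cH:10]1.[H][H]`.

As drawn, from left to right, this step is a loss of dihydrogen from a cyclohexa-1,4-diene to an arene.

Go round the drawing atom by atom. The six-membered ring runs C4, C1, C6, C2, C5, C10. C4 carries the methyl group, and C2 carries the chlorophenyl group, with its chlorine ortho to the ring junction. C6 and C10 are the two methylene carbons, with two ring atoms between them on either side. Each gives up one hydrogen, H6 from C6 and H10 from C10. The bonds H6-C6 and C10-H10 break and H6-H10 forms, and the ring ends up as a benzene ring bearing the methyl and aryl groups. Neither substituent stands on a carbon that gives up hydrogen.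

The forecaster reasoned that H6 and H10 would leave as one molecule. It reasoned that the new benzene ring would drive the step. It reasoned that two carbon-hydrogen bonds would have to break at once while the new bond was only partly made, and that this should still leave a barrier to climb. The forecaster judged that the two substituents would have only a weak effect on that barrier, since neither group sat on C6 or C10. The forecaster expected both carbon-hydrogen bonds to stretch by a similar amount. Because the product should be so strongly stabilised, the forecaster expected an early transition state.

Now the calculation, starting with the energy of the whole step. Energies are given in enthalpy at ωB97M-V/def2-TZVP//B3LYP-D3(BJ)/def2-SVP in the gas phase, unless something else is named, and a barrier is counted from the reactant at its lowest located minimum. For the overall balance the calculation gives a reaction energy of -2.9 kcal/mol in enthalpy between the separate, relaxed molecules of the two sides at ωB97M-V/def2-TZVP//B3LYP-D3(BJ)/def2-SVP in the gas phase. The climb comes out as a barrier of 45.5 kcal/mol in enthalpy above the reactant at its lowest located minimum at ωB97M-V/def2-TZVP//B3LYP-D3(BJ)/def2-SVP in the gas phase. The blind forecast of 42.0 kcal/mol for the barrier in enthalpy above the reactant at its lowest located minimum at ωB97M-V/def2-TZVP//B3LYP-D3(BJ)/def2-SVP in the gas phase was 3.5 kcal/mol too low.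

Next comes what I want to see in any structure: how far each carbon-hydrogen bond has stretched at the top. On the C6 side the optimised structures have H6-C6 measuring 1.11 Å at the reactant end of the path and H6-C6 measuring 1.50 Å at the transition state. As for that distance, the forecast of 1.48 Å for H6-C6 was 0.02 Å too short, which counts as a hit. Across the ring, on C10, the structures have C10-H10 measuring 1.11 Å at the reactant end of the path and C10-H10 measuring 1.51 Å at the transition state. The forecast of 1.48 Å for C10-H10 was 0.03 Å too short, which counts as a hit. H6-C6 at the transition state, 1.50 Å, and C10-H10, 1.51 Å, are about the same. Between the two leaving hydrogens the path has H6-H10 measuring 1.03 Å at the transition state, and then H6-H10 measuring 0.76 Å at the product end of the path.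

What moves at the top? The saddle point carries a single imaginary frequency of 1416i cm-1. Of the stretching of the three forming and breaking bonds in the imaginary mode, H6-H10 makes up 46%. Of the stretching of the three forming and breaking bonds in the imaginary mode, H6-C6 makes up 27%, and of the stretching of the three forming and breaking bonds in the imaginary mode, C10-H10 makes up 27%.

For the electronic side, the bond orders are of Wiberg's kind, in the IAO basis and the charges are IAO charges, at B3LYP-D3(BJ)/def2-SVP. The hydrogen leaving C6 has 0.14 e on H6 at the reactant end of the path and 0.03 e on H6 at the transition state. The carbon it leaves has -0.25 e on C6 at the reactant end of the path and -0.15 e on C6 at the transition state. Across the ring the hydrogen has 0.13 e on H10 at the reactant end of the path and 0.03 e on H10 at the transition state. Its carbon has -0.25 e on C10 at the reactant end of the path and -0.16 e on C10 at the transition state.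

Then the ring bonds. Around C6 the ring has C6-C1 with a bond order of 1.19 and C6-C2 with a bond order of 1.16. Around C10 it has C4-C10 with a bond order of 1.17 and C10-C5 with a bond order of 1.20. The two bonds drawn double in the reactant appear as C1-C4 with a bond order of 1.66 and C5-C2 with a bond order of 1.64. The bonds being made and broken come to H6-H10 with a bond order of 0.43, H6-C6 with a bond order of 0.46 and C10-H10 with a bond order of 0.45.

How far along is each of those three? H6-H10 has covered 43% of the way to its product bond order. H6-C6 has covered 50% of the way to its product bond order, and C10-H10 has covered 51% of the way to its product bond order. C10-H10 and H6-C6 are about equally far along at the transition state, and along the path C10-H10 and H6-C6 change together. Along the path the bonds change in one stage. On average the three forming and breaking bonds stand at 48% of their change in bond order at the transition state. On the position of the saddle point, the blind forecast that the transition state would be early does not hold: the transition state is central.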